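Both paths start from the same two molecules, `C=CC[N:6]=[N+:2]=[N-:7]` and `FC(F)(F)OC[C:4]#[CH:1]`. The azide holds a chain of three nitrogens: N6 carries the allyl group, N2 stands in the middle with a formal positive charge, and N7 is the terminal atom with a formal negative charge. The alkyne holds a triple bond between C1 and C4. C1 bears a hydrogen, and C4 bears a methylene group that leads through oxygen to the trifluoromethyl group. Whichever way the molecules meet, N6 and N7 each bond to a carbon, and N6, N2, N7, C1 and C4 close up into a ring of five atoms.

The fork lies in which nitrogen meets which carbon. The substituted carbon at terminal nitrogen path is drawn as `C=CC[N:6]=[N+:2]=[N-:7].FC(F)(F)OC[C:4]#[CH:1]>>C=CC[n:6]1[n:2][n:7][c:4](COC(F)(F)F)[cH:1]1`. Here N6-C1 forms and N7-C4 forms, and the product is `C=CC[n:6]1[cH:1][c:4](COC(F)(F)F)[n:7][n:2]1`, with C1 standing in the ring between the carbon that bears the side chain and the nitrogen that bears the allyl group. The substituted carbon at substituted nitrogen path is drawn as `C=CC[N:6]=[N+:2]=[N-:7].FC(F)(F)OC[C:4]#[CH:1]>>C=CC[n:6]1[n:2][n:7][cH:1][c:4]1COC(F)(F)F`. Here N6-C4 forms and N7-C1 forms, and the product is `C=CCn1nncc1COC(F)(F)F`, with the side chain and the allyl group on neighbouring ring atoms. Two bonds form on each path. What do the two transition states look like, how high is each barrier, and what separates the two structures?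

Take the substituted carbon at terminal nitrogen path. At its transition state the reacting atoms form a ring of five atoms, and the optimised structure has lengths of 2.15 Å for N6-C1 and 2.24 Å for N7-C4 at the transition state of the substituted carbon at terminal nitrogen path. Lengths give the distances; the bond order gives a gauge of change, and the bond orders are of Wiberg's kind, in the IAO basis, at B3LYP-D3(BJ)/def2-SVP. How far have the two new bonds come? N6-C1 stands at 22% of its change in bond order at the transition state of the substituted carbon at terminal nitrogen path, and N7-C4 stands at 20% of its change in bond order.

Now the substituted carbon at substituted nitrogen path, with the pairing of nitrogens and carbons exchanged. Its optimised transition state has lengths of 2.21 Å for N6-C4 and 2.13 Å for N7-C1 at the transition state of the substituted carbon at substituted nitrogen path. How far have these two bonds come? N6-C4 stands at 21% of its change in bond order, and N7-C1 stands at 23% of its change in bond order.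

With both structures in view, the question of height comes up. For all that comes next, the level is ωB97M-V/def2-TZVP//B3LYP-D3(BJ)/def2-SVP in the gas phase, the energies are given in electronic energy and a barrier is counted from the separated molecules, unless something else is named. Set side by side in the calculation, the barrier in electronic energy above the separated molecules at ωB97M-V/def2-TZVP//B3LYP-D3(BJ)/def2-SVP in the gas phase on the substituted carbon at terminal nitrogen path, 16.8 kcal/mol, and that on the substituted carbon at substituted nitrogen path, 16.0 kcal/mol, are about the same.

What does the gap between the two amount to? The barrier in electronic energy above the separated molecules at ωB97M-V/def2-TZVP//B3LYP-D3(BJ)/def2-SVP in the gas phase of the substituted carbon at substituted nitrogen path and that of the substituted carbon at terminal nitrogen path lie 0.8 kcal/mol apart, which counts as about the same. As the verdict on the fork, the substituted carbon at substituted nitrogen path and the substituted carbon at terminal nitrogen path lie too close to name a winner.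

What then sets the two transition states apart? The lengths come up for each path in turn: does one new bond stand out at each saddle point? N7-C4 at the transition state of the substituted carbon at terminal nitrogen path, 2.24 Å, is longer than N6-C1, 2.15 Å, and N6-C4 at the transition state of the substituted carbon at substituted nitrogen path, 2.21 Å, is longer than N7-C1, 2.13 Å.

Does the bond order put one new bond in front on the substituted carbon at terminal nitrogen path? N6-C1 and N7-C4 are about equally far along at the transition state of the substituted carbon at terminal nitrogen path. And on the substituted carbon at substituted nitrogen path? N7-C1 and N6-C4 are about equally far along at the transition state of the substituted carbon at substituted nitrogen path.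

Where do the saddle points stand on the way from the separated molecules to the ring? The transition state is early in both paths.

The two products differ only in where the side chain stands on the ring. How do the two reactions compare in energy overall? The reaction energy in electronic energy between the separate, relaxed molecules of the two sides at ωB97M-V/def2-TZVP//B3LYP-D3(BJ)/def2-SVP in the gas phase on the substituted carbon at terminal nitrogen path, -78.2 kcal/mol, and that on the substituted carbon at substituted nitrogen path, -78.4 kcal/mol, are about the same.

One further question remains: what do the barriers look like at the level that supplied the structures? The barrier in electronic energy above the separated molecules at B3LYP-D3(BJ)/def2-SVP in the gas phase on the substituted carbon at substituted nitrogen path, 9.2 kcal/mol, is lower than that on the substituted carbon at terminal nitrogen path, 10.8 kcal/mol.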